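`O=C(c1n(cc(NC(=O)c2[nH]c[c:3]([NH:7][C:5](=[O:9])[C@H:4]3[N:6]=C(C[CH2:8]3)N)[cH:2]2)c1)C)NCC/C(N)=N/[H]`

I look first at C5-N7, the bond between the carbonyl carbon and the amide nitrogen.

`O=C(c1n(cc(NC(=O)c2[nH]c[c:3]([NH:7][C:5](=[O:9])[C@H:4]3[N:6]=C(C[CH2:8]3)N)[cH:2]2)c1)C)NCC/C(N)=N/[H]`

What happens here is a turn about the carbon-nitrogen bond in an N-aryl amide. N7 carries H7 and ring carbon C3 of the pyrrole. C5 carries O9 and ring carbon C4. That ring also holds N6 and C8, and it is the cyclic amidine. I hold both ends of the bond in view. C3 and H7 trade places: C3 is on the side of O9 at the start, H7 at the end. I need one source for every figure. A neural network potential named OrbMol v2 provided geometries and energies.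

The forecaster had a note on the starting form, the drawing and the kind of step, and no number. It took the start for the ordinary favoured amide, with H7 reaching the basic ring nitrogen N6 in a short contact that counted for much in the gas phase. It reasoned that turning about C5-N7 broke the overlap between the lone pair of N7 and the carbonyl. It added that the electron-rich ring already shared that lone pair, which put the barrier somewhat below the usual amide value, while the lost contact to N6 gave a little back. It pictured N7 going pyramidal at the saddle point, with the axis stretching once the feed into the carbonyl stopped. It judged the end form the worse one, with the ring pushed against the C4 side, the contact to N6 gone and a dipole penalty, offset in part by a possible contact between the ring and the amidine.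

Now the calculation. Barriers count from the starting minimum, as gas-phase electronic energy, if nothing else is said. I read a climb of 21.4 kcal/mol in electronic energy to the saddle point, and a free energy barrier of 21.4 kcal/mol at 298 K and one atmosphere (low modes treated after Grimme) sits beside it. The barrier belongs to one initial conformer. The second minimum sits 3.2 kcal/mol above the first in electronic energy. In free energy at 298 K, end minus start is 3.9 kcal/mol. I note 18.2 kcal/mol in electronic energy for the reverse step.

I follow the torsions next. The torsion angle O9-C5-N7-H7 goes from about 180° through 63° at the saddle to about 0°. The torsion angle O9-C5-N7-C3 goes from about 0° at the start to -60° at the transition state and to about 180° at the end. At the saddle point C3 and H7 straddle the carbonyl plane and lean toward O9. Then I go to the bonds at the carbonyl. C5-N7 reads 1.44 Å at the saddle, against 1.35 Å at the start and 1.36 Å at the end. C5-O9 stands at 1.20 Å in the transition state, against 1.22 Å at the start and 1.22 Å at the end. I check the nitrogen itself. The total of the bond angles around N7 is 360° at the start, about 335° in the transition state and 360° at the end. I look over at the amidine ring. H7···N6 is 3.2 Å at the saddle point, against 2.1 Å at the start and 4.0 Å at the end. Other bonds join in. C3-N7 turns as well on the way: the twist about C3-N7 (zero when flat) is about 5° at the start, about 55° at the saddle and about 60° at the end. A turn about C5-C4 comes with the motion: the torsion angle N7-C5-C4-C8 passes from about 140° at the start to -170° in the transition state and to about -160° at the end.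

A word on the source. OrbMol v2 aims to copy ωB97M-V in def2-TZVPD. I set the forecast against these figures, one at a time. On the barrier in electronic energy the forecaster named 16.5 kcal/mol, which is 4.9 kcal/mol too low. For end minus start in electronic energy the guess came to 4.0 kcal/mol, 0.8 kcal/mol too high. For the axis at the transition state the guess, 1.44 Å, equals what was computed. I add one boundary. Just one of the two ways over the top was computed.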